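Look at what is drawn in `CC(C)(C)OC(=O)Nc1c(n(c(C)[c:9](n1)[Cl:3])[C@@H](C(=O)N[C@]1(C(=O)O)C[C@H]1C=C)c1ccccc1)=O.C1CC[NH:1]C1>>C(=C)[C@@H]1C[C@]1(NC(=O)[C@@H](c1ccccc1)n1c(=O)c(n[c:9]([NH+:1]2CCCC2)c1C)NC(=O)OC(C)(C)C)C(=O)O.[Cl-:3]`: the C9-N1 bond forms and the C9-Cl3 bond breaks. In kind, the step is an attack of a neutral amine at a heteroaryl carbon that bears chlorine. What do the structures settle? In the reactants N1 carries a hydrogen and belongs to the pyrrolidine ring, while C9 carries Cl3 in the ring of the substrate. In the product N1 keeps that hydrogen and bears a positive formal charge, and Cl3 stands alone as an anion. What do the structures leave open? How high is the barrier, in which kind of energy, and counted from which zero? And where does the step lead?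

Every number needs its setting. Throughout, gas-phase electronic energy is meant, measured from the separated molecules, except where stated. Both energies and geometries were computed with a neural network potential, OrbMol v2. For the saddle point of this step, the calculation finds a 25.7 kcal/mol barrier, in electronic energy, above the isolated molecules. The path was traced from a single starting conformer.

A sceptic asks next what becomes of that figure once vibrations enter the count. The treatment of low modes after Grimme gives each vibration an entropy between that of a harmonic oscillator and that of a free rotor, closer to the rotor the softer the vibration, while zero-point energy and enthalpy stay harmonic. The barrier from the separated molecules grows by 14.9 kcal/mol once free energy (low modes treated after Grimme, 298 K, 1 atm) replaces electronic energy. The same saddle point in that kind of energy shows a 40.6 kcal/mol barrier, in free energy, above the isolated molecules.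

Must a barrier be counted with the partners apart? The two can also be taken as one pair held in a single minimum. That second zero yields a 36.5 kcal/mol barrier, in electronic energy, above the two partners' complex. The electronic barrier is 10.8 kcal/mol higher from the partners' complex than from the separate molecules. The free-energy count on that zero gives a 37.1 kcal/mol barrier, in free energy, above the complex of the two partners.

What remains is the question of where the step leads. This step shows a reaction energy of -21.2 kcal/mol, in electronic energy, from start to end of the path, the products staying together as an ion pair (a count that starts at the reactant complex). The potential mimics ωB97M-V with def2-TZVPD. A fit to DFT on steps of this kind lowered the energy of the saddle point by three tenths of a kcal/mol.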